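`[CH2:2]=[S+:9][O-:1].C[C:3]#[CH:6]`

Two bonds have to be made in this step, C2-C6 and O1-C3. Alongside them, C2-S9 drops to a single bond and C6-C3 drops to a double bond. The reactants are `[CH2:2]=[S+:9][O-:1]`, in which S9 stands between the methylene carbon C2 and the oxygen O1 and carries a formal positive charge, with the formal negative charge on O1, and `C[C:3]#[CH:6]`, whose triple bond joins C3, the carbon bearing the methyl group, to the terminal carbon C6. Read across the arrow, the methylene end C2 bonds to the terminal carbon C6, and the oxygen O1 bonds to the methyl-bearing carbon C3. The drawn product `C[C:3]1=[CH:6][CH2:2][S:9][O:1]1` is a five-membered ring of C3, C6, C2, S9 and O1, free of formal charges, with the methyl group on C3 and a double bond between C3 and C6.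

The saddle point and the minima on both sides were optimised at B3LYP-D3(BJ)/def2-SVP, in the gas phase. At the saddle point the reacting atoms form a ring of five atoms. Every other level discussed here is a single point on those geometries, and there are three of them: M06-2X/def2-TZVP, PBE0-D3(BJ)/def2-TZVP and ωB97X-D/def2-TZVP. This case concerns one saddle point, and it offers no ruling on which level is right. How high is the barrier to this step? How far does that figure differ from level to level? What is the reaction energy at each level?

What follows is electronic energy at B3LYP-D3(BJ)/def2-SVP in the gas phase wherever nothing else is named, with each barrier counted from the separated molecules. The shifts come first, taken one single point at a time. Going from B3LYP-D3(BJ)/def2-SVP to M06-2X/def2-TZVP//B3LYP-D3(BJ)/def2-SVP, in electronic energy in the gas phase, raises the barrier, counted from the separated molecules, by 9.5 kcal/mol. With the second single point, going from B3LYP-D3(BJ)/def2-SVP to PBE0-D3(BJ)/def2-TZVP//B3LYP-D3(BJ)/def2-SVP, in electronic energy in the gas phase, raises the barrier, counted from the separated molecules, by 5.1 kcal/mol. In the last of the three single points, going from B3LYP-D3(BJ)/def2-SVP to ωB97X-D/def2-TZVP//B3LYP-D3(BJ)/def2-SVP, in electronic energy in the gas phase, raises the barrier, counted from the separated molecules, by 11.4 kcal/mol.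

Now the barriers themselves, in the same order of levels. With the saddle point and the minima on both sides kept as optimised at B3LYP-D3(BJ)/def2-SVP, the barrier in electronic energy above the separated molecules in the gas phase comes to 11.0 kcal/mol at B3LYP-D3(BJ)/def2-SVP, 20.5 kcal/mol at M06-2X/def2-TZVP, 16.2 kcal/mol at PBE0-D3(BJ)/def2-TZVP and 22.5 kcal/mol at ωB97X-D/def2-TZVP.

The energy of the whole step remains to be put in numbers. For the passage from the two reactants to the ring, the calculation arrives at a -66.3 kcal/mol reaction energy in electronic energy between the separate, relaxed molecules of the two sides at B3LYP-D3(BJ)/def2-SVP in the gas phase. Next in the series comes a -53.8 kcal/mol reaction energy in electronic energy between the separate, relaxed molecules of the two sides at M06-2X/def2-TZVP//B3LYP-D3(BJ)/def2-SVP in the gas phase. The third entry is a -57.0 kcal/mol reaction energy in electronic energy between the separate, relaxed molecules of the two sides at PBE0-D3(BJ)/def2-TZVP//B3LYP-D3(BJ)/def2-SVP in the gas phase. The series ends with a -52.1 kcal/mol reaction energy in electronic energy between the separate, relaxed molecules of the two sides at ωB97X-D/def2-TZVP//B3LYP-D3(BJ)/def2-SVP in the gas phase.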